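The isopropyl member: `CCC/[C:4](C)=[S+:1]/[O-:9].CC(C)[C:5]#[CH:7]>>CCC[C@@:4]1(C)[S:1][O:9][CH:7]=[C:5]1C(C)C`

The cyclopropyl member: `CCC/[C:4](C)=[S+:1]/[O-:9].C1CC1[C:5]#[CH:7]>>CCC[C@:4]1(C)[S:1][O:9][CH:7]=[C:5]1C1CC1`

The two reactions shown share their class: either one, taken from left to right as drawn, is a 1,3-dipolar cycloaddition of a sulfine (a thiocarbonyl oxide) to an alkyne.

Same in both: the left-hand side starts from one sulfine, in which C4 carries a methyl and a propyl group and is double-bonded to S1, S1 has a formal positive charge and a single bond to O9, and O9 has a formal negative charge. Its partner is a terminal alkyne, C5 triple-bonded to C7, with the hydrogen on C7. The right-hand side of each reaction is one neutral molecule with a ring of five atoms: C4, S1, O9, C7, C5. The new bonds are C4-C5 and O9-C7. C4-S1 drops to a single bond. C5-C7, triple on the left, is drawn double on the right, inside the ring. The formal charges on S1 and O9 are gone. The group that changes is the one on C5: an isopropyl group in the isopropyl member, a cyclopropyl group in the cyclopropyl member. On the left-hand side it sits on the alkyne carbon C5, directly on an atom whose bonds change. On the right-hand side it is on that same atom, a ring atom bonded to C4 and double-bonded to C7.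

Two reaction energies within 1.0 kcal/mol of each other are too close to call; otherwise the more negative one is named as the lower; the four reaction energies are electronic energies, computed for the gas phase; structures are not part of the comparison: reactants and products are those optimised at B3LYP-D3(BJ)/def2-SVP for both levels; for both members the reaction energy is taken between the separate, relaxed molecules of the two sides, right-hand side less left-hand side.

For the reaction energy at B3LYP-D3(BJ)/def2-SVP the calculation returns -56.7 kcal/mol for the isopropyl member and -57.7 kcal/mol for the cyclopropyl member; with a difference of 1.0 kcal/mol no lower member is named.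

The isopropyl member has a reaction energy of -37.9 kcal/mol at B3LYP-D3(BJ)/def2-TZVP, the cyclopropyl member one of -39.1 kcal/mol; the cyclopropyl member's reaction energy is the lower of the two, by 1.2 kcal/mol.

Run the cyclopropyl member's reaction forwards and the isopropyl member's backwards, on paper: the energy of that exchange is the cyclopropyl member's reaction energy less the isopropyl member's.

The isopropyl member's reaction energy shifts by +18.8 kcal/mol between B3LYP-D3(BJ)/def2-SVP and B3LYP-D3(BJ)/def2-TZVP; the cyclopropyl member's shifts by +18.6 kcal/mol; the difference reads -1.0 kcal/mol at B3LYP-D3(BJ)/def2-SVP and -1.2 kcal/mol at B3LYP-D3(BJ)/def2-TZVP and so changes by 0.2 kcal/mol.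

For this class the count runs over 566 pairs, which draw on 461 reactions: a pair's difference changes by a median of 0.6 kcal/mol, against 18.9 kcal/mol for a reaction energy alone, both as sizes; in eight pairs out of ten the change is 1.3 kcal/mol or less; of 435 pairs with a lower member at B3LYP-D3(BJ)/def2-SVP, that member is still the lower at B3LYP-D3(BJ)/def2-TZVP in 389, the other one in none, and the call is too close in 46; this pair is one of the pairs counted for the class.

For a pair of the class that was not counted, estimate the difference at B3LYP-D3(BJ)/def2-TZVP by the one at B3LYP-D3(BJ)/def2-SVP; eight times out of ten the two lie within 1.3 kcal/mol; the lower member stays the lower in 389 of 435 pairs that can be ranked; for a single reaction energy the median shift is 18.9 kcal/mol: at least twice a difference's 0.6 kcal/mol; the accuracy of either level is not what these counts test.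

Held against that rule, this pair's difference changes by 0.2 kcal/mol, within the rule's 1.3 kcal/mol; no ranking can be given at B3LYP-D3(BJ)/def2-SVP; at B3LYP-D3(BJ)/def2-TZVP the cyclopropyl member is the lower.

How often such an estimate holds was counted on some computed cases of the class; for further cases it may hold less often.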